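Which bonds change in `N#CC/[C:6]([CH2:7]C#N)=[O+:2]/[O-:4]>>N#CC/[C:6](=[CH:7]\C#N)[O:2][OH:4]`, and what does the calculation give for its barrier? H7-O4 has to form and H7-C7 has to break. As drawn, from left to right, this step is a 1,4-shift of a hydrogen from the syn alkyl group of a carbonyl oxide to its end oxygen. The reactant is a carbonyl oxide: carbon C6 is double-bonded to O2, which carries the formal positive charge, and O2 is singly bonded to O4, which carries the formal negative charge. C6 bears two cyanomethyl groups. One of them is the reacting group: its methylene carbon is C7, which holds H7, a second hydrogen and a cyano group. C7-C6 rises to a double bond and C6-O2 drops to a single bond. The product is an uncharged vinyl hydroperoxide: O4 now bears the former H7, and C7, now an alkene carbon, bears one hydrogen and the cyano group. B3LYP-D3(BJ)/def2-SVP, gas phase, for energies, geometries and harmonic frequencies alike; in this class one molecule passes through the saddle point, and both barriers count from the reactant at its lowest located minimum. Vibrations keep half a quantum each even at absolute zero: the zero-point energy; its change on the way to the saddle point goes into the barrier. In electronic energy the barrier is 11.1 kcal/mol, with zero-point energy 8.7 kcal/mol: this step's correction comes to -2.4 kcal/mol. Counted over 52 of the class's steps, the correction has a median of -2.7 kcal/mol; the middle four fifths reach from -3.1 kcal/mol to -2.4 kcal/mol; the step told here lies at the upper end of that range. With 2.7 kcal/mol taken off, the electronic barrier met the barrier with zero-point energy within 0.4 kcal/mol in at least four of five counted steps; the same serves for a further step of the class. What the median correction gives here, 8.4 kcal/mol, misses the computed 8.7 kcal/mol by 0.3 kcal/mol: inside the margin.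

How often such an estimate holds was counted on some computed cases of the class; for further cases it may hold less often.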